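`Fc1cccc([C:10](=[CH:6]/[CH:3]=[CH2:5])/[CH:1]=[CH:4]\[CH3:9])c1`

Notes to self on the fluorinated triene `C=C/C=C(\C=C/C)c1cccc(F)c1`. Read the drawing before anything else. A chain of seven carbons runs C9, C4, C1, C10, C6, C3, C5, with double bonds at C4-C1, C10-C6 and C3-C5. C9 is a methyl group on C4, and it holds the hydrogen that moves, H9. C10, in the middle of the chain, carries the fluorophenyl ring, with the fluorine meta to the chain. C6 stands right next to that substituted carbon, bonded to C3, and C5 is the methylene end. Beside their chain neighbours, C1, C4, C6 and C3 carry only hydrogen. Counting from C9 as atom one, C6 is atom five and C5 is atom seven, and the two rival paths take their names from that count.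

The labelled reactions are `Fc1cccc([C:10](=[CH:6]/[CH:3]=[CH2:5])/[CH:1]=[CH:4]\[CH3:9])c1>>Fc1cccc([C:10](/[CH:6]=[CH:3]\[CH3:5])=[CH:1]/[CH:4]=[CH2:9])c1` and `C=C/[CH:6]=[C:10](c1cccc(F)c1)\[CH:1]=[CH:4]/[CH3:9]>>C=C[CH2:6]/[C:10](c1cccc(F)c1)=[CH:1]\[CH:4]=[CH2:9]`. Both paths share the same departure: H9 leaves C9. H9-C9 breaks on each path, C9-C4 rises to a double bond, C1-C10 rises to a double bond, and C4-C1 and C10-C6 each drop to a single bond. The fork is the atom that receives H9. On the one-seven hydrogen shift to EZ-alkenes, H9-C5 forms, C6-C3 rises to a double bond and C3-C5 drops to a single bond. C5 ends as a methyl carbon and C9 as a methylene end. Labels aside, the product drawn is `C=C/C=C(\C=C/C)c1cccc(F)c1`, the same structure as the reactant. On the one-five hydrogen shift to E-alkene, H9-C6 forms and the vinyl end beyond C6 stays as drawn, giving `C=C/C=C(\CC=C)c1cccc(F)c1`. The fluorophenyl ring has no bond on either list of changes.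

One convention for later: by bond order is meant the Wiberg bond order in the IAO basis, at B3LYP-D3(BJ)/def2-SVP. Open questions now. How far has the new bond to H9 come at each transition state? Does the old bond to H9 keep pace with it? How high is each barrier? How do the two product sides compare with the reactant?

For the energies, the level is ωB97M-V/def2-TZVP//B3LYP-D3(BJ)/def2-SVP in the gas phase and the energies are given in electronic energy, unless something else is named; a barrier is counted from the reactant at its lowest located minimum.

Take the seven-atom reach along the chain. At its saddle point, H9-C5 stands at 48% of its change in bond order at the transition state of the one-seven hydrogen shift to EZ-alkenes path. This path has a 20.8 kcal/mol barrier in electronic energy above the reactant at its lowest located minimum at B3LYP-D3(BJ)/def2-SVP in the gas phase on the one-seven hydrogen shift to EZ-alkenes path.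

Same questions for H9 arriving at C6. Here H9-C6 stands at 47% of its change in bond order at the transition state of the one-five hydrogen shift to E-alkene path. This path has a 37.6 kcal/mol barrier in electronic energy above the reactant at its lowest located minimum at B3LYP-D3(BJ)/def2-SVP in the gas phase on the one-five hydrogen shift to E-alkene path.

Now the two rivals side by side: the one-seven hydrogen shift to EZ-alkenes path is favoured over the one-five hydrogen shift to E-alkene path, of the paths computed. On the size of the gap, going from the one-seven hydrogen shift to EZ-alkenes path to the one-five hydrogen shift to E-alkene path raises the barrier in electronic energy above the reactant at its lowest located minimum at ωB97M-V/def2-TZVP//B3LYP-D3(BJ)/def2-SVP in the gas phase by 13.4 kcal/mol, from 27.3 kcal/mol to 40.7 kcal/mol.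

Do the two transition states differ in how far their bonds have come? The two paths are about the same in the mean share of their change in bond order that the two forming and breaking bonds have made, the share of its change in bond order that H9-C9 has made and the synchronicity, all at the transition state. Where does each saddle point stand between its two sides? The transition state is central in both paths. And the two bonds to H9 on the one-seven path? H9-C9 and H9-C5 are about equally far along at the transition state of the one-seven hydrogen shift to EZ-alkenes path. The same check for the rival: at the transition state of the one-five hydrogen shift to E-alkene path, H9-C9 and H9-C6 are about equally far along.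

Last, the end points, with one structure drawn on both sides of the one-seven path and a new double-bond isomer on the other. The reaction energy in electronic energy between the separate, relaxed molecules of the two sides at ωB97M-V/def2-TZVP//B3LYP-D3(BJ)/def2-SVP in the gas phase on the one-seven hydrogen shift to EZ-alkenes path, 0.0 kcal/mol, is lower than that on the one-five hydrogen shift to E-alkene path, 4.1 kcal/mol.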